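Let us start with the reaction on the board, `CS[C:2](=[S:1])[O:9][c:6]1ccccc1-c1ccc(Cl)cc1>>CS[C:2]([S:1][c:6]1ccccc1-c1ccc(Cl)cc1)=[O:9]`. On the left, C6 is a ring carbon that carries O9, and the ring carbon next to it bears a second aryl ring with a chlorine at its para position. O9 links C6 to C2, and C2 also carries a methylsulfanyl group and a double bond to S1.

The step drawn here, read from left to right, is a 1,3 shift of an aryl group from oxygen to sulfur in O-aryl thiono compounds.

Reading across the arrow, C6-S1 forms and C6-O9 breaks. Both sides of the arrow have O9 and S1 bonded to C2, and the methylsulfanyl group stays on C2 as well. O9-C2 rises to a double bond, and C2-S1 drops to a single bond. The aryl ring travels, then, between two atoms of one unit.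

What does the saddle point look like? How long are the two bonds at C6 there, how far has each come, and where does the structure lie between the two ends?

The optimised saddle point has 2.32 Å for C6-S1 and 1.88 Å for C6-O9 at the transition state. For scale, the drawn bonds have C6-O9 at 1.39 Å at the reactant end of the path and C6-S1 at 1.79 Å at the product end of the path.

To say how far each bond has come, we need a measure: the bond orders are of Wiberg's kind, in the IAO basis and the charges are IAO charges, at B3LYP-D3(BJ)/def2-SVP. We read a bond order of 0.51 for C6-S1 at the transition state and a bond order of 0.41 for C6-O9. C6-S1 has made 51% of its change in bond order, and C6-O9 has made 56% of its change in bond order. For the pair, we write down a synchronicity of 0.95 at the transition state. Around C2, the same structure has a bond order of 1.41 for O9-C2 at the transition state and a bond order of 1.34 for C2-S1. The saddle point is central, and the path runs in one stage.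

Does charge shift between O9 and S1 on the way to the saddle point? O9 carries -0.30 e on O9 at the reactant end of the path and -0.38 e on O9 at the transition state. S1 carries -0.15 e on S1 at the reactant end of the path and -0.04 e on S1 at the transition state.

Now we turn to the height of the climb. What follows is free energy (low modes after Grimme, 1 M) at ωB97M-V/def2-TZVP on geometries from B3LYP-D3(BJ)/def2-SVP in the gas phase, with each barrier counted from the minimum at the reactant end of the path, wherever nothing else is named. For this step the calculation gives a 40.7 kcal/mol barrier in free energy (low modes after Grimme, 1 M) above the minimum at the reactant end of the path at ωB97M-V/def2-TZVP//B3LYP-D3(BJ)/def2-SVP in the gas phase.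

What does a continuum of acetonitrile do to the climb? The barrier, counted from the reactant at its lowest located minimum, rises by 1.1 kcal/mol on the way from the gas phase into the SMD (solvation model based on density) continuum model of acetonitrile, at B3LYP-D3(BJ)/def2-SVP, in electronic energy.

Where does the step end? It ends at a -14.4 kcal/mol reaction energy in free energy (low modes after Grimme, 1 M) between the minima at the two ends of the path at ωB97M-V/def2-TZVP//B3LYP-D3(BJ)/def2-SVP in the gas phase.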